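Which groups sit on the reacting atoms? In `COC(OC)[C:1]1=[CH:7][CH2:2][O:6][S@@:4](=O)[CH2:5]1`, a dimethoxymethyl group stands on C1, the ring carbon double-bonded to C7. C5 is a methylene between C1 and S4, and C2 is a methylene between C7 and O6. S4 also carries a doubly bonded oxygen. The ring has six members.

What does the drawing ask of these atoms? The step is `COC(OC)[C:1]1=[CH:7][CH2:2][O:6][S@@:4](=O)[CH2:5]1>>COC(OC)[C:1]([CH:7]=[CH2:2])=[CH2:5].O=[S:4]=[O:6]`. The step drawn here, read from left to right, is a retro-hetero-Diels-Alder loss of sulfur dioxide from a sultine to a diene. C5-S4 and C2-O6 break, and C1-C7 drops to a single bond. C7-C2, C5-C1 and O6-S4 each rise to a double bond.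

What might one foresee from the structures alone? The forecaster pictured electrons moving around the ring in one concerted shift. The forecaster judged the dimethoxymethyl group to be non-conjugating. It expected that group to lower the barrier only marginally. The forecaster reasoned that a carbon-oxygen and a carbon-sulfur bond would be weaker than two carbon-sulfur bonds, which is mistaken as a general rule, since a carbon-oxygen bond is normally stronger than a carbon-sulfur bond. The forecaster argued that the broken sigma bonds would be nearly repaid by the new pi bonds and the conjugated diene. It expected the electronic energy to end mildly uphill because it judged addition to the diene to be the electronically favoured direction.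

How high is the barrier? The level is ωB97M-V/def2-TZVP//B3LYP-D3(BJ)/def2-SVP in the gas phase and the energies are given in electronic energy, unless something else is named; a barrier is counted from the reactant at its lowest located minimum. The calculation gives a 25.1 kcal/mol barrier in electronic energy above the reactant at its lowest located minimum at ωB97M-V/def2-TZVP//B3LYP-D3(BJ)/def2-SVP in the gas phase. The blind forecast of 27.0 kcal/mol for the barrier in electronic energy above the reactant at its lowest located minimum at ωB97M-V/def2-TZVP//B3LYP-D3(BJ)/def2-SVP in the gas phase lies 1.9 kcal/mol over the calculated value and counts as a hit.

Where does the count begin? The minimum at the reactant end of the path offers a second starting point. That zero brings a 23.6 kcal/mol barrier in electronic energy above the minimum at the reactant end of the path at ωB97M-V/def2-TZVP//B3LYP-D3(BJ)/def2-SVP in the gas phase.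

What do other levels say on the same structures? On the geometries optimised at B3LYP-D3(BJ)/def2-SVP, the saddle point's and those of the minima on both sides, the barrier in electronic energy above the reactant at its lowest located minimum in the gas phase comes to 21.6 kcal/mol at B3LYP-D3(BJ)/def2-SVP, 27.8 kcal/mol at M06-2X/6-311+G(d,p), 26.8 kcal/mol at PBE0-D3(BJ)/def2-SVP, 26.0 kcal/mol at ωB97X-D/6-311+G(d,p) and 25.1 kcal/mol at ωB97M-V/def2-TZVP. Set against the geometry's own level, in electronic energy in the gas phase, the change from B3LYP-D3(BJ)/def2-SVP to M06-2X/6-311+G(d,p)//B3LYP-D3(BJ)/def2-SVP raises the barrier, counted from the reactant at its lowest located minimum, by 6.2 kcal/mol. The next comparison concerns the hybrid with dispersion: in electronic energy in the gas phase, the change from B3LYP-D3(BJ)/def2-SVP to PBE0-D3(BJ)/def2-SVP//B3LYP-D3(BJ)/def2-SVP raises the barrier, counted from the reactant at its lowest located minimum, by 5.2 kcal/mol. The range-separated functional comes third: in electronic energy in the gas phase, the change from B3LYP-D3(BJ)/def2-SVP to ωB97X-D/6-311+G(d,p)//B3LYP-D3(BJ)/def2-SVP raises the barrier, counted from the reactant at its lowest located minimum, by 4.4 kcal/mol.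

What does a continuum medium do? Going from the gas phase to a conductor-like polarizable continuum model of acetonitrile at B3LYP-D3(BJ)/def2-SVP, in electronic energy, moves the barrier, counted from the reactant at its lowest located minimum, by 0.2 kcal/mol, which counts as about the same. With the second acetonitrile model, going from the gas phase to the SMD (solvation model based on density) continuum model of acetonitrile at B3LYP-D3(BJ)/def2-SVP, in electronic energy, moves the barrier, counted from the reactant at its lowest located minimum, by 0.0 kcal/mol, which counts as about the same. Toluene comes next: going from the gas phase to a conductor-like polarizable continuum model of toluene at B3LYP-D3(BJ)/def2-SVP, in electronic energy, moves the barrier, counted from the reactant at its lowest located minimum, by 0.1 kcal/mol, which counts as about the same. The second toluene model closes the series: going from the gas phase to the SMD (solvation model based on density) continuum model of toluene at B3LYP-D3(BJ)/def2-SVP, in electronic energy, moves the barrier, counted from the reactant at its lowest located minimum, by 0.1 kcal/mol, which counts as about the same.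

Where does the step lead? The path ends with a reaction energy in electronic energy between the minima at the two ends of the path at ωB97M-V/def2-TZVP//B3LYP-D3(BJ)/def2-SVP in the gas phase that comes to 5.7 kcal/mol. The geometry's own level has a reaction energy in electronic energy between the minima at the two ends of the path at B3LYP-D3(BJ)/def2-SVP in the gas phase that comes to 7.4 kcal/mol. The separated products show a reaction energy in electronic energy between the separate, relaxed molecules of the two sides at ωB97M-V/def2-TZVP//B3LYP-D3(BJ)/def2-SVP in the gas phase that comes to 13.5 kcal/mol. As for the balance of the two sides, the blind forecast of 7.0 kcal/mol for the reaction energy in electronic energy between the separate, relaxed molecules of the two sides at ωB97M-V/def2-TZVP//B3LYP-D3(BJ)/def2-SVP in the gas phase lies 6.5 kcal/mol under the calculated value.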